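`[CH2:2]=[S+:8][O-:1].C[C:7]#[C:3]c1cccc([N+](=O)[O-])c1`

The ring in which the bonds change is the ring of five reacting atoms at the saddle point, C2, S8, O1, C7 and C3, in the reaction `[CH2:2]=[S+:8][O-:1].C[C:7]#[C:3]c1cccc([N+](=O)[O-])c1>>C[C:7]1=[C:3](c2cccc([N+](=O)[O-])c2)[CH2:2][S:8][O:1]1`. As drawn, from left to right, this step is a 1,3-dipolar cycloaddition of a sulfine (a thiocarbonyl oxide) to an alkyne.

On the left, C2 is the methylene carbon, doubly bonded to S8, and S8 carries O1; formal charges stand on S8 and O1. C3 and C7 are the two alkyne carbons: C3 bears the aryl ring with its nitro group, and C7 bears the methyl group. Two bonds form, C2-C3 and O1-C7, so a ring closes and the formal charges are gone. C2-S8 drops to a single bond. C3-C7, triple on the left, stands as a double bond on the right.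

The saddle point and the minima on both sides were optimised at B3LYP-D3(BJ)/def2-SVP, and each further level is a single point on those geometries. How high is the barrier at the geometry's own level? What do the other levels give for this same saddle point?

the level is B3LYP-D3(BJ)/def2-SVP in the gas phase and the energies are given in electronic energy, unless something else is named; a barrier is counted from the separated molecules. The starting figure for this step is a barrier of 12.8 kcal/mol in electronic energy above the separated molecules at B3LYP-D3(BJ)/def2-SVP in the gas phase. The next level replaces the functional and keeps the basis set. Its result is a barrier of 17.7 kcal/mol in electronic energy above the separated molecules at ωB97X-D/def2-SVP//B3LYP-D3(BJ)/def2-SVP in the gas phase. The third level keeps that functional and takes another basis set. The calculation there arrives at a barrier of 25.1 kcal/mol in electronic energy above the separated molecules at ωB97X-D/def2-TZVP//B3LYP-D3(BJ)/def2-SVP in the gas phase.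

What lies between the two sides of the equation, with the product `CC1=C(c2cccc([N+](=O)[O-])c2)CSO1` on the right? The geometry's own level returns a -64.0 kcal/mol reaction energy in electronic energy between the separate, relaxed molecules of the two sides at B3LYP-D3(BJ)/def2-SVP in the gas phase. The second level yields a -68.0 kcal/mol reaction energy in electronic energy between the separate, relaxed molecules of the two sides at ωB97X-D/def2-SVP//B3LYP-D3(BJ)/def2-SVP in the gas phase. The third level yields a -49.5 kcal/mol reaction energy in electronic energy between the separate, relaxed molecules of the two sides at ωB97X-D/def2-TZVP//B3LYP-D3(BJ)/def2-SVP in the gas phase.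

How far does each single-point barrier stand from the one at the geometry's own level? Set against B3LYP-D3(BJ)/def2-SVP, ωB97X-D/def2-SVP//B3LYP-D3(BJ)/def2-SVP raises the barrier, counted from the separated molecules, by 4.9 kcal/mol, both in electronic energy in the gas phase. For the third level, set against B3LYP-D3(BJ)/def2-SVP, ωB97X-D/def2-TZVP//B3LYP-D3(BJ)/def2-SVP raises the barrier, counted from the separated molecules, by 12.3 kcal/mol, both in electronic energy in the gas phase.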